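Two bonds have to be made in `[CH:6]#[N+:1][NH-:8].CC[C:4](C)=[CH2:2]>>CC[C@:4]1(C)[CH:6]=[N:1][NH:8][CH2:2]1`: C6-C4 and N8-C2.

As drawn, from left to right, this step is a 1,3-dipolar cycloaddition of a nitrile imine to an alkene.

What does the first molecule bring? `[CH:6]#[N+:1][NH-:8]` is a chain of three heavy atoms: C6, N1 and N8. C6 carries one hydrogen and a triple bond to N1. N1 carries the formal positive charge and no hydrogen. N8 carries the formal negative charge and one hydrogen, and a single bond joins it to N1. The two formal charges cancel, and the molecule is neutral overall. It has no substituent beyond its two hydrogens.

What does the second molecule bring? `[CH2:2]=[C:4](C)CC` has its double bond between C2 and C4. C2 is a methylene end with two hydrogens. C4 carries a methyl group and an ethyl group and has no hydrogen. The two ends of this double bond are therefore different.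

Which end meets which? The drawn product joins C6 to C4 and N8 to C2. The carbon end of the chain is bonded to the carbon with the two alkyl groups, and the nitrogen end is bonded to the methylene end. The other pairing, C6 with C2 and N8 with C4, is not the one drawn here.

What happens to the bonds already present? C4-C2 drops to a single bond. C6-N1 drops to a double bond. N1-N8 is drawn single on both sides.

What is new in the product? `CC[C@:4]1(C)[CH:6]=[N:1][NH:8][CH2:2]1` contains a ring of five atoms, running C4, C6, N1, N8, C2 and back to C4. C4 now bears four carbons and is drawn with a defined configuration. C6 keeps its hydrogen, and N8 keeps its hydrogen. The formal charges on N1 and N8 are gone.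

B3LYP-D3(BJ)/def2-SVP for energies, geometries and harmonic frequencies alike, ideal gases at 298.15 K and 1 atm each; in this class two molecules meet at the saddle point, and barriers count from the separated molecules.

From electronic to Gibbs free energy a barrier adds three changes: zero-point energy, thermal enthalpy, and entropy times minus the temperature.

8.2 kcal/mol in electronic energy, 20.9 kcal/mol in free energy: a correction of +12.7 kcal/mol.

By itself the entropy term is +12.1 kcal/mol: two molecules that moved freely are one unit at the saddle point, and that motion is now vibration.

Over 176 counted reactions of the class: a median of +13.2 kcal/mol, +12.5 kcal/mol to +14.3 kcal/mol for four in five; here it lies inside that range.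

A margin of 1.1 kcal/mol around the electronic barrier plus 13.2 kcal/mol took in at least four in five of these reactions: keep it for a further reaction.

For this reaction the sum is 21.4 kcal/mol, the computed barrier 20.9 kcal/mol: a gap of 0.5 kcal/mol, inside the margin.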